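Which bonds change in the step `O=[C:5]=[CH:4]Cl.O=[C:7]=[CH:2]Br>>O=[C:5]1[C@@H:4](Cl)[C:7](=O)[C@H:2]1Br`, and what stands at its reacting atoms? As drawn, from left to right, this step is a [2+2] cycloaddition of two ketenes to a cyclobutane-1,3-dione. C4 of chloroketene carries a chlorine atom and a hydrogen atom, and its double bond runs to C5, the carbon that also holds a double bond to oxygen. In bromoketene, C2 carries a bromine atom and a hydrogen atom, and its double bond runs to C7, likewise doubly bonded to oxygen. Two bonds form between the molecules: C4-C7 forms, joining the chlorine-bearing carbon to the carbonyl carbon of bromoketene, and C5-C2 forms, joining the carbonyl carbon of chloroketene to the bromine-bearing carbon. C4-C5 drops to a single bond, and C2-C7 drops to a single bond. The product is a four-membered ring of C5, C4, C7 and C2, in which C4 and C2 are stereocentres. The level is B3LYP-D3(BJ)/def2-SVP throughout, and the kind of energy is electronic; each barrier stands above the separated molecules; no structure was relaxed in a solvent model: each such model acts on the gas-phase geometries as they are. This step's barrier is 12.1 kcal/mol in the gas phase and 8.0 kcal/mol in a conductor-like polarizable continuum model of acetonitrile, a shift of -4.1 kcal/mol with the change of medium. Taking the 45 counted steps of the class together, a median shift of -4.7 kcal/mol is found, and a span of -6.5 kcal/mol to -3.3 kcal/mol for eight of ten; this step is not one of the counted; it lies within that span. For a further step that belongs to this class, the estimate of the barrier in the conductor-like model of acetonitrile is the value in the gas phase less 4.7 kcal/mol; the margin on that is 1.8 kcal/mol (so far does the span reach from its median); no error of a continuum model is in that margin, only the spread of the shift. Worked through for this step, 12.1 kcal/mol less 4.7 kcal/mol equals 7.4 kcal/mol, beside 8.0 kcal/mol computed in the conductor-like model of acetonitrile, and that leaves 0.6 kcal/mol, inside the margin; with nothing taken off the gap would be 4.1 kcal/mol.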